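`O=[C:4]=[CH:9]Cl.COC(C)=[C:3]=[O:8]`

Notes to self on this step, working straight from the drawing. In one ketene, C9 carries a chlorine and a hydrogen and is double-bonded to C4, which carries the carbonyl oxygen. In the other ketene, C3 is double-bonded to O8 and to a neighbouring carbon, and that neighbour carries a methoxy group and a methyl group. The chlorine therefore sits directly on a reacting atom, and the methoxy group sits one atom away from C3. C9 is the only reacting atom with a hydrogen on it.

The reaction as drawn: `O=[C:4]=[CH:9]Cl.COC(C)=[C:3]=[O:8]>>CO/C(C)=[C:3]1\[C@H:9](Cl)[C:4](=O)[O:8]1`.

The two bonds that form are C9-C3 and C4-O8. C9-C4 drops to a single bond, and C3-O8 drops to a single bond. The drawn product holds a four-membered ring. Going round it, the members are C3, C9, C4 and O8. C4 keeps its carbonyl oxygen and C9 keeps its chlorine, and C9 is drawn as a stereocentre. The carbon with the methoxy and methyl groups stays double-bonded to C3, outside the ring.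

The step drawn here, read from left to right, is a [2+2] cycloaddition of two ketenes to a 4-alkylidene beta-lactone (the diketene type).

The forecaster reasoned that the methoxy group would push electron density through the cumulated system onto O8, which is mistaken: a ketene's π bonds are orthogonal, so the donation goes to C3. From its mistaken premise the forecaster reasoned that O8 would behave much like the oxygen of an enolate. The forecaster thought the chlorine on C9 would pull density away and make C4 strongly electrophilic. The forecaster expected O8 to add to C4 first, and it expected C9-C3 to close in a later phase of the same path. The forecaster pictured a separation of charge in between, with negative character on C3 and positive character on C9, but it had the signs backwards: O8 adding to C4 first would leave C3 positive and C9 negative. The forecaster concluded that the path would run in two stages through one saddle point. The forecaster reasoned that the two groups would lower the cost of charge separation, so it judged that the transition state would be central. The forecaster guessed a figure for the barrier from this supposed push-pull matching of the two partners.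

Now the conventions for everything that comes next. What follows is electronic energy at B3LYP-D3(BJ)/def2-SVP in the gas phase wherever nothing else is named, with each barrier counted from the complex of the two partners. Bond orders are Wiberg bond orders in the IAO basis.

Two quantities to watch along the path: the length of each new bond and its bond order. Where do the atoms of C9-C3 and C4-O8 stand near the start of the stretch? 2% into the stretch of the path in which the bonds change, the electronic energy at B3LYP-D3(BJ)/def2-SVP in the gas phase stands at 8.8 kcal/mol above the complex of the two partners; C9-C3 is 2.43 Å long (bond order 0.09), C4-O8 is 2.61 Å long (0.03).

Next comes the top of the climb. Where does the transition state lie? The transition state lies at 31% of the stretch of the path in which the bonds change. The blind forecast that the transition state would be central does not hold: judged by how far the bond changes have come, the transition state is early.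

How high is that saddle point? For the climb the calculation finds a barrier of 16.6 kcal/mol in electronic energy above the complex of the two partners at B3LYP-D3(BJ)/def2-SVP in the gas phase, beside a barrier of 16.9 kcal/mol in electronic energy above the complex of the two partners at ωB97M-V/def2-TZVP//B3LYP-D3(BJ)/def2-SVP in the gas phase. The blind forecast of 15.0 kcal/mol for the barrier in electronic energy above the complex of the two partners at B3LYP-D3(BJ)/def2-SVP in the gas phase came out 1.6 kcal/mol too low, which counts as a hit.

Do the two new bonds change together or one after the other? C9-C3 is further along than C4-O8 at the transition state. For each bond on its own, C9-C3 is half changed at 34% of the stretch of the path in which the bonds change, and C4-O8 is half changed at 61% of that stretch. Turning to the sequence: the blind forecast that C4-O8 would change before C9-C3 along the path does not hold: along the path C9-C3 changes before C4-O8. On the shape of the path, the forecast that the path would run in two stages does not hold: the path runs in one stage.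

One more look at the lengths and bond orders of the two new bonds, this time on the other side of the saddle point. 76% into the stretch of the path in which the bonds change, the electronic energy at B3LYP-D3(BJ)/def2-SVP in the gas phase stands at 10.9 kcal/mol below the complex of the two partners; C9-C3 is 1.54 Å long (bond order 0.92), C4-O8 is 1.63 Å long (0.72).

At 76% of that stretch the path is not yet at its end: the energy there lies 27.1 kcal/mol above the minimum at the product end of the path. The calculation gives a reaction energy of -38.0 kcal/mol in electronic energy between the minima at the two ends of the path at B3LYP-D3(BJ)/def2-SVP in the gas phase.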